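`FC(F)(F)O[C@H:1]1[CH2:6][C:5](c2ccccc2)=[N:2]1`

The trifluoromethoxy group sits on C1, joined to it through its oxygen, and one hydrogen completes that carbon, which is drawn as a stereocentre. The phenyl group sits on C5, which is doubly bonded to N2. C6 is a methylene with two hydrogens and no other substituent, bonded to C1 on one side and to C5 on the other, and N2 carries no substituent at all, being bonded to C1 through a single bond. The reactant, `FC(F)(F)O[C@H]1CC(c2ccccc2)=N1`, is a four-membered ring of three carbons and one nitrogen, with one double bond in the ring. Its labelled form is `FC(F)(F)O[C@H:1]1[CH2:6][C:5](c2ccccc2)=[N:2]1`. The step is a ring opening, drawn as `FC(F)(F)O[C@H:1]1[CH2:6][C:5](c2ccccc2)=[N:2]1>>FC(F)(F)O/[CH:1]=[N:2]/[C:5](c1ccccc1)=[CH2:6]`. C6-C1 breaks, and the ring opens between the methylene and the carbon that bears the trifluoromethoxy group. In the same step C6-C5 rises to a double bond, N2-C1 rises to a double bond, and C5-N2 drops to a single bond. The bonds to the substituents stay as they are: the trifluoromethoxy group remains on C1, and the phenyl group remains on C5. The product, `[CH2:6]=[C:5](/[N:2]=[CH:1]/OC(F)(F)F)c1ccccc1`, is an open chain that runs C1, N2, C5, C6. At one end, C1 carries the trifluoromethoxy group and its hydrogen; at the other end, C6 is a terminal methylene; and C5, inside the chain, carries the phenyl group. The stereocentre at C1 is gone as drawn. In its place the product has a stereogenic double bond between C1 and N2, drawn with the trifluoromethoxy group and C5 on opposite sides of it.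

A card of this reaction's class is counted over 34 reactions that we have computed ourselves, each with a path that joins its two ends; each is, as drawn, a four-electron ring opening of a 1-azetine; all of them are computed here along the path that forms the new stereogenic double bond in the (E) form, and start from a 2-phenyl-1-azetine with a group at position 4 or a 1-azetine with a group at position 3. A barrier counts from the minimum at the reactant end of the path; all energies are electronic, at ωB97M-V/def2-TZVP//B3LYP-D3(BJ)/def2-SVP in the gas phase. On the card the middle eight tenths of the barriers run from 27.8 kcal/mol to 36.4 kcal/mol, around a median of 33.6 kcal/mol. How far such an estimate carries, the members show: left out in turn and given the median of the others, they are missed by 2.9 kcal/mol on the mean; for 41% of them the estimate lies within two kcal/mol. This reaction's own estimate, made without it, is 33.8 kcal/mol. The calculation gives a barrier of 29.1 kcal/mol. Against the card's middle eight tenths this barrier lies inside the span. At 4.7 kcal/mol too high, the estimate's miss is larger than the card's mean error of 2.9 kcal/mol. At the saddle point, for C6-C1 eight of ten of the card's reactions have 2.08 Å to 2.12 Å, the card estimates 2.10 Å, and the calculation gives 2.08 Å. As judged by how far its bonds have changed, the saddle point is central.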